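A: The problem as set. Take the step `C/[C:9]([CH:3]=O)=[C:8](/C)N>>C[C:9](=[C:3]=O)[CH:8](C)N`, in which a single molecule rearranges to a single product. How high is the barrier above the reactant, and how long are C8-H3 and C3-H3 at the transition state?

The energies are electronic energies at B3LYP-D3/TZVP in the gas phase, each side as the set optimised it: the energies and the saddle point come from the RGD1 data set, which assigned the saddle point to this reaction with a trained classifier and reports no path followed from it at a DFT level. Ours are the bond orders (Wiberg, IAO basis) and the IAO charges, at B3LYP-D3(BJ)/def2-SVP on the set's geometries.

B: What do the drawn structures demand?

A: H3 sits on the formyl carbon C3 in the reactant and on C8 in the product. So C3-H3 breaks and C8-H3 forms. C8-C9 drops to a single bond. C9-C3 rises to a double bond, which leaves C3 doubly bonded to both C9 and oxygen. C8 carries the amino group and a methyl group, C9 the other methyl group.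

B: Which atoms make up the transition state?

A: H3, C3, C9 and C8, a ring of four atoms, with no second molecule to hand the hydrogen on.

B: What would one expect before any number?

A: The forecaster reasoned that a hydrogen bridging both ends of a three-carbon unit would overlap poorly with each, so the barrier should be very high. It reasoned that the amino group might help somewhat at the transition state, so the barrier should stay below the extreme values of this class. The forecaster thought the product should be the less stable side, so H3 was expected roughly between the two carbons and shifted toward C8.

B: Now the energies.

A: The calculation gives a barrier above the reactant that comes to 59.9 kcal/mol. On that height: the blind forecast of 70.0 kcal/mol for the barrier lies 10.1 kcal/mol over the calculated value.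

B: And the two sides against each other?

A: The computed balance is a reaction energy that comes to 15.4 kcal/mol. The way back has a reverse barrier above the product that comes to 44.5 kcal/mol.

B: Where does H3 stand at the saddle point?

A: The optimised structure has 1.58 Å for C8-H3 and 1.38 Å for C3-H3 at the transition state. H3 lies nearer C3, so the guess that it would be shifted toward C8 did not hold. For the new bond, the forecast of 1.50 Å for C8-H3 is 0.08 Å shorter than the calculated value and counts as a hit. The forecast of 1.45 Å for C3-H3 is 0.07 Å longer than the calculated value and counts as a hit.

The answer: a barrier of 59.9 kcal/mol above the reactant at B3LYP-D3/TZVP; C8-H3 at 1.58 Å and C3-H3 at 1.38 Å at the transition state.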